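Student: If a paper quotes a barrier for this carboxyl shift, how far does that number depend on the level at which it was obtained?

Tutor: Let us begin with the molecule, `N[CH:5]([N:6]=[CH2:2])[C:1](=O)O`. The carbon C5 carries four things: a hydrogen, an amino group, the imine nitrogen N6 and the carboxyl carbon C1. N6 is joined by a double bond to the methylene carbon C2. In the product, `[NH2+]=[CH:5][N:6]([C:1](=O)O)[CH2-:2]`, the carboxylic acid group sits on nitrogen. C5-C1 breaks and C1-N6 forms, so the acid group moves from C5 to its neighbour N6. As drawn, C2-N6 drops to a single bond. C2 is left with a formal negative charge, and C5 is drawn with a double bond to the former amino nitrogen, which bears a formal positive charge. A neutral molecule turns into one with separated formal charges.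

The saddle point and the minima on both sides of it were optimised at B3LYP-D3(BJ)/def2-SVP. The other levels are single points on those geometries. What does the dispersion term do to the barrier? What does the change to M06-2X/def2-TZVP do to it? And how high is the barrier at each level?

A convention comes before any energy: unless something else is named, an energy here is an electronic energy at B3LYP-D3(BJ)/def2-SVP in the gas phase, and a barrier is counted from the minimum at the reactant end of the path.

Take the dispersion term as the opening item: at B3LYP-D3(BJ)/def2-SVP, in electronic energy, the D3(BJ) dispersion term moves the barrier, counted from the minimum at the reactant end of the path, by 0.3 kcal/mol, which counts as about the same. Next comes the other single-point level: going from B3LYP-D3(BJ)/def2-SVP to M06-2X/def2-TZVP//B3LYP-D3(BJ)/def2-SVP, in electronic energy in the gas phase, raises the barrier, counted from the minimum at the reactant end of the path, by 4.3 kcal/mol.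

Now the barriers themselves for this one saddle point: with the saddle point and the minima on both sides kept as optimised at B3LYP-D3(BJ)/def2-SVP, the barrier in electronic energy above the minimum at the reactant end of the path in the gas phase comes to 56.1 kcal/mol at B3LYP-D3(BJ)/def2-SVP, 55.8 kcal/mol at B3LYP/def2-SVP and 60.4 kcal/mol at M06-2X/def2-TZVP.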